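Student: Can you take me through what happens when this ketene meets this alkyne?

Tutor: Gladly. We begin at the reactant end of the path, with the two molecules as drawn, and we read them slowly. The reaction is `O=[C:3]=[C:5](F)F.CC[C:6]#[C:4]C(C)(C)C>>CC[C:6]1=[C:4](C(C)(C)C)[C:5](F)(F)[C:3]1=O`. As drawn, from left to right, this step is a [2+2] cycloaddition of a ketene with an alkyne to a cyclobutenone. The ketene is `O=[C:3]=[C:5](F)F`: C3 carries the oxygen and a double bond to C5, and C5 carries the two fluorine atoms. The alkyne is `CC[C:6]#[C:4]C(C)(C)C`: C6 and C4 share the triple bond, C6 carries the ethyl group and C4 carries the tert-butyl group. Now compare the right-hand side. The product `CC[C:6]1=[C:4](C(C)(C)C)[C:5](F)(F)[C:3]1=O` holds a ring of four carbon atoms. The two ends of the alkyne carry different groups, so the drawing fixes which end meets which carbon of the ketene. Two new bonds close that ring: C5-C4 forms, joining the carbon with the two fluorines to the carbon with the tert-butyl group, and C3-C6 forms, joining the carbon with the oxygen to the carbon with the ethyl group. C5-C3 drops to a single bond. C6-C4 stands in the ring as a double bond. The oxygen stays on C3, and the fluorines stay on C5.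

That much the drawing tells us. What it leaves open is the course of the path, and for that we turn to the calculation. What follows is electronic energy at B3LYP-D3(BJ)/def2-SVP in the gas phase, with each barrier counted from the complex of the two partners, wherever nothing else is named. Bond orders are Wiberg bond orders in the IAO basis.

Keep your eye on the two pairs of atoms that have to bond, C5 with C4 and C3 with C6: at 2% of the stretch of the path in which the bonds change, the electronic energy at B3LYP-D3(BJ)/def2-SVP in the gas phase is 2.2 kcal/mol above the complex of the two partners, with C5-C4 at 2.96 Å (bond order 0.02), C3-C6 at 2.39 Å (0.12).

Where does the transition state lie? The transition state is reached at 16% of the stretch of the path in which the bonds change. The two forming bonds have made 19% of their change in bond order at the transition state, on average: by that measure (under 40% early, over 60% late) it is early; where it lies on the way, in per cent of the stretch, is another measure. The climb to that saddle point comes out as a barrier of 4.0 kcal/mol at B3LYP-D3(BJ)/def2-SVP in the gas phase, in electronic energy, above the complex of the two partners. Beside it stands a barrier of 5.3 kcal/mol at ωB97M-V/def2-TZVP//B3LYP-D3(BJ)/def2-SVP in the gas phase, in electronic energy, above the complex of the two partners.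

Do the two new bonds change together, or one after the other? Along the path C3-C6 changes before C5-C4. C3-C6 has made half of its change by 21% of the stretch of the path in which the bonds change, and C5-C4 has made half of its change by 68% of that stretch. The path runs in one stage.

Now return to C5-C4 and C3-C6 once more: at 100% of the stretch of the path in which the bonds change, the electronic energy at B3LYP-D3(BJ)/def2-SVP in the gas phase is 37.9 kcal/mol below the complex of the two partners, with C5-C4 at 1.63 Å (bond order 0.90), C3-C6 at 1.48 Å (0.99). The path goes on beyond the point at 100% of that stretch: the energy there is still 31.8 kcal/mol above the minimum at the product end of the path. The step carries a reaction energy of -69.7 kcal/mol at B3LYP-D3(BJ)/def2-SVP in the gas phase, in electronic energy, between the minima at the two ends of the path.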